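`O[C@@]12CCC[C@@H](C1)C[C:6](=[O:5])C2.[IrH+:7]1<-2<-3<-4<-5(<-[NH2:1]CC[N:3]1S(=O)(=O)c1ccc(cc1)C)<-[cH-]1[cH]5[cH]2[cH]3[cH]14`

The organic partner is a bicyclic hydroxy ketone, built from six-membered rings that share a one-carbon bridge, with a hydroxyl on a bridgehead carbon and the carbonyl carbon C6 bonded to O5. None of its atoms is bonded to the metal in the drawing. Here it is with the iridium hydride complex: `O[C@@]12CCC[C@@H](C1)C[C:6](=[O:5])C2.[IrH+:7]1<-2<-3<-4<-5(<-[NH2:1]CC[N:3]1S(=O)(=O)c1ccc(cc1)C)<-[cH-]1[cH]5[cH]2[cH]3[cH]14>>O[C@@]12CCC[C@@H](C1)C[C@H:6]([OH:5])C2.[Ir+:7]<-1<-2<-3<-45(<-[cH]6[cH]1[cH]2[cH]3[cH-]46)[N:3](CC[NH:1]5)S(c1ccc(C)cc1)(=O)=O`

The step is a transfer of two hydrogens, one from iridium and one from nitrogen, to a carbonyl group. In the starting complex Ir7 carries cyclopentadienyl and a tosylated ethylenediamine; the tosyl group sits on N3, H1 on N1, and H7 on the metal itself. Both geometries and energies were taken from OrbMol v2, a neural network potential. The charges drawn on the metal and on its ring cancel, and the complex is neutral. This is one step of the cycle, from a complex treated as already formed. The two drawn molecules lie together as one complex at the start and at the end, and as the drawing has it, C6-H7 and O5-H1 form while Ir7-H7 and N1-H1 break.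

The forecaster saw the structures, the type of step, the method and a remark on the start, and no number. The forecaster took H7 to move to C6 as H1 moved to O5, through a six-membered ring in one concerted but uneven step, with the hydride in the lead, as the polar carbonyl needed its carbon attacked first and the proton stayed largely on N1 until charge had built up on O5. It judged that the unsubstituted ring gave the metal little electron push and that the tosyl group on N3 drew density away, which left the hydride only moderately eager to leave but made N1-H1 more acidic. It reasoned that the hydrogen bond from H1 to O5 already organised the starting complex, and that with this minimum as the reference no cost of bringing the partners together counted, though some of its stabilisation had to be given up. It saw one side of C6 as somewhat crowded in the rigid frame, gave the ring hydroxyl little direct help, and settled on a modest barrier. Overall it weighed the lost carbonyl pi bond and the electron-poor metal against the new carbon-hydrogen and oxygen-hydrogen bonds, added pi donation from the amido nitrogen N1 and a lasting hydrogen bond from the alcohol, and called the step near thermoneutral, slightly uphill. At the transition state it pictured the hydride still far from C6 and only modestly stretched from Ir7.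

OrbMol v2 imitates ωB97M-V/def2-TZVPD; a small network taught at that level on similar steps corrected its electronic energies. The electronic energies hold no zero-point energy, while a hydrogen moves in this step. The measure is gas-phase electronic energy, from the first minimum. This step carries a barrier of 22.8 kcal/mol. A single arrangement and conformer of the partners was followed, and a lower one may exist. The end lies 8.3 kcal/mol above the start. The forecast of 10.0 kcal/mol for the barrier was 12.8 kcal/mol too low, and on the end minus the start the forecaster offered 3.0 kcal/mol, which is 5.3 kcal/mol too low.

Take the hydride H7 first. At the transition state the hydride lies nearer to carbon than to the metal but still bridges both, and the proton is on the move. Ir7-H7 is 1.58 Å in the starting form and 1.79 Å at the top of the barrier, and C6-H7 moves from 1.24 Å at the top of the barrier to 1.10 Å in the final form. The forecast of 1.60 Å for C6-H7 at the transition state proved 0.36 Å too long, and the guess for Ir7-H7 in the transition structure, 1.72 Å, ended up 0.07 Å too short. Then comes the proton H1. N1-H1 runs from 1.02 Å in the starting form to 1.24 Å at the top of the barrier, and the angle N1-H1-O5 is 164° at the top of the barrier. The saddle-point length of O5-H1 is left out, as the method fixes it less well. O5-H1 is 0.97 Å in the final form.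

The product is the bicyclic diol, with C6 carrying the former H7 and O5 carrying the former H1, and its partner is the amido complex, with N1 still carrying one hydrogen. At the top of the barrier O5-C6 stands at 1.33 Å; it is 1.22 Å in the starting form and 1.43 Å in the final form. In the starting form Ir7-N1 is 2.14 Å, at the top of the barrier 2.08 Å, in the final form 1.92 Å, and at the top of the barrier Ir7-N3 is 2.07 Å; it is 2.11 Å in the starting form and 2.03 Å in the final form.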